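The forecaster had the drawn reaction, the bonds that change, the level and the medium in hand, and it saw no number of the calculation: no distance, no charge, no energy. The reaction as drawn is `c1cc[n:2]cc1.C1CCC([CH2:1][Br:8])C1>>c1cc[n+:2]([CH2:1]C2CCCC2)cc1.[Br-:8]`. The step drawn here, read from left to right, is a Menshutkin-type alkylation of an azine or azole at nitrogen by an alkyl halide. Partner A is `c1cc[n:2]cc1`, which bears N2, and partner B is `[Br:8][CH2:1]C1CCCC1`, which bears C1 and Br8.

Partner A is a six-membered ring with one nitrogen atom in it. Partner B holds a five-membered carbon ring. The nitrogen of partner A is N2. The ring of partner B bears a methylene group, C1, and C1 carries Br8. N2-C1 forms and C1-Br8 breaks, and these are the only two bonds that change. On the right of the arrow N2 bears a formal positive charge and the bromine stands alone as an anion, so two neutral molecules end as a cation and an anion.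

The forecaster pictured N2 attacking C1 from the side opposite Br8. The forecaster thought that the ring next to C1 would add to the barrier of a simple primary bromide. It judged the nitrogen to be a neutral nucleophile of moderate strength and bromide to be a good leaving group. It guessed one barrier from these points, counted from the complex of the two partners with zero-point energy. The forecaster assumed that the transition state would be quite symmetric in bond orders. It expected each of the two bonds to be stretched beyond its length at its own end of the path, and it guessed one distance for each. The forecaster expected a central transition state because the nitrogen was of moderate strength and the reaction only mildly exergonic.

The calculation locates a saddle point with a single imaginary frequency of 361i cm-1. Of the stretching of the two forming and breaking bonds in the imaginary mode, N2-C1 makes up 51%, and of the stretching of the two forming and breaking bonds in the imaginary mode, C1-Br8 makes up 49%.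

The distances come next, beginning with the bond that forms. The path ends at an N2-C1 distance of 1.48 Å at the product end of the path, and the saddle point has an N2-C1 distance of 2.25 Å at the transition state. The forecast of 2.10 Å for N2-C1 was 0.15 Å too short, which counts as a hit. The bond to bromine is the other distance in question. The path takes it from a C1-Br8 distance of 2.00 Å at the reactant end of the path to a C1-Br8 distance of 2.55 Å at the transition state. The forecast of 2.48 Å for C1-Br8 was 0.07 Å too short, which counts as a hit.

Distances alone leave open how far each bond has changed. By bond order is meant the Wiberg bond order in the IAO basis, by charge the IAO charge. By that measure the saddle point has N2-C1 with a bond order of 0.28 at the transition state and C1-Br8 with a bond order of 0.45. N2-C1 has covered 30% of the way to its product bond order, and C1-Br8 has covered 53% of the way to its product bond order. The transition state is thus less symmetric in bond orders than the forecaster assumed. On average the two forming and breaking bonds stand at 41% of their change in bond order. The blind forecast that the transition state would be central holds: the saddle point is central. C1-Br8 is further along than N2-C1 at the transition state, with a synchronicity of 0.73 at the transition state. Along the path the bonds change in one stage, and along the path C1-Br8 changes before N2-C1.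

The charges can be followed atom by atom. The attacking nitrogen shows -0.33 e on N2 at the reactant end of the path and -0.21 e on N2 at the transition state. For the methylene carbon the figures are -0.23 e on C1 at the reactant end of the path and -0.06 e on C1 at the transition state. The bromine shows -0.16 e on Br8 at the reactant end of the path and -0.64 e on Br8 at the transition state. Counted over whole molecules, partner A has given up 0.22 e of charge at the transition state, and partner B has taken up 0.22 e of charge at the transition state.

The energies of the step remain, and they need their convention. The level is B3LYP-D3(BJ)/ma-def2-SVP (with p functions on hydrogen) in a conductor-like polarizable continuum model of acetonitrile, the energies are given in electronic energy with zero-point energy and a barrier is counted from the complex of the two partners, unless something else is named; the geometries were optimised in that medium too. Across the step the calculation has a -22.8 kcal/mol reaction energy at B3LYP-D3(BJ)/ma-def2-SVP (with p functions on hydrogen) in a conductor-like polarizable continuum model of acetonitrile, in electronic energy with zero-point energy, between the minima at the two ends of the path. The cost of reaching the saddle point can be looked at partner by partner. The electronic distortion energy of partner B at B3LYP-D3(BJ)/ma-def2-SVP (with p functions on hydrogen) in a conductor-like polarizable continuum model of acetonitrile, 19.1 kcal/mol, is larger than that of partner A, 0.2 kcal/mol. Opposite these costs stands an electronic interaction energy of -7.7 kcal/mol between the two distorted partners at the transition state at B3LYP-D3(BJ)/ma-def2-SVP (with p functions on hydrogen) in a conductor-like polarizable continuum model of acetonitrile. The medium enters as well: going from the gas phase to a conductor-like polarizable continuum model of acetonitrile at B3LYP-D3(BJ)/ma-def2-SVP (with p functions on hydrogen), both on the geometries optimised in a conductor-like polarizable continuum model of acetonitrile, in electronic energy, lowers the barrier, counted from the separated molecules, by 7.0 kcal/mol.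

Counted from the complex of the two partners, on the same structures, the calculation has a barrier of 21.4 kcal/mol at ωB97X-D/def2-TZVP//B3LYP-D3(BJ)/ma-def2-SVP (with p functions on hydrogen) in a conductor-like polarizable continuum model of acetonitrile, in electronic energy with zero-point energy, above the complex of the two partners. Next comes a barrier of 19.0 kcal/mol at PBE0-D3(BJ)/def2-TZVP//B3LYP-D3(BJ)/ma-def2-SVP (with p functions on hydrogen) in a conductor-like polarizable continuum model of acetonitrile, in electronic energy with zero-point energy, above the complex of the two partners. Then comes a barrier of 16.0 kcal/mol at B3LYP-D3(BJ)/def2-TZVP//B3LYP-D3(BJ)/ma-def2-SVP (with p functions on hydrogen) in a conductor-like polarizable continuum model of acetonitrile, in electronic energy with zero-point energy, above the complex of the two partners. The level of the geometries gives a barrier of 15.6 kcal/mol at B3LYP-D3(BJ)/ma-def2-SVP (with p functions on hydrogen) in a conductor-like polarizable continuum model of acetonitrile, in electronic energy with zero-point energy, above the complex of the two partners. The blind forecast of 23.0 kcal/mol for the barrier in electronic energy with zero-point energy above the complex of the two partners at B3LYP-D3(BJ)/ma-def2-SVP (with p functions on hydrogen) in a conductor-like polarizable continuum model of acetonitrile was 7.4 kcal/mol too high.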